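Student: Which bonds have to change in `C[C:6]1=[CH:2][CH2:3][N:9]=[N:8][CH2:1]1>>C[C:6]([CH:2]=[CH2:3])=[CH2:1].[N:9]#[N:8]`, and what stands on each side?

Tutor: The bonds that have to break are C3-N9 and C1-N8. As drawn, from left to right, this step is a retro-Diels-Alder loss of dinitrogen from a 3,6-dihydropyridazine to a diene. The reactant is a six-membered ring holding two adjacent nitrogen atoms. In ring order, C6 is double-bonded to C2, C2 joins C3, C3 joins N9, N9 is double-bonded to N8, N8 joins C1, and C1 joins C6. C3 and C1 are methylene carbons, each bonded to one nitrogen, and C6 carries a methyl group. Two molecules stand on the product side. One is the open-chain diene `C[C:6]([CH:2]=[CH2:3])=[CH2:1]`, with C1 and C3 as its methylene ends. The other is dinitrogen `[N:9]#[N:8]`, made of N8 and N9. Between atoms that stand apart in the reactant, no new bond forms. C3-C2 rises to a double bond, C6-C1 rises to a double bond, C2-C6 drops to a single bond, and N8-N9 rises to a triple bond.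

Reaction energies are differences between the separate, relaxed molecules of the two sides; all energies are electronic energies in the gas phase; the geometries come from B3LYP-D3(BJ)/def2-SVP and stay the same at both levels. At M06-2X/def2-TZVP this step's reaction energy is -37.3 kcal/mol; at ωB97M-V/def2-TZVP it is -36.4 kcal/mol; that is a shift of +0.9 kcal/mol. For this class (345 counted steps), the median shift is +1.1 kcal/mol, with eight of ten between +0.6 kcal/mol and +1.8 kcal/mol; this step, one of those counted, lies inside that span. On a further step of the class, the reaction energy at ωB97M-V/def2-TZVP is estimated as the one at M06-2X/def2-TZVP plus 1.1 kcal/mol, allowing 0.7 kcal/mol, that span's farthest reach from its median; that margin is on the change of level alone. This step by the rule: -37.3 kcal/mol plus 1.1 kcal/mol comes to -36.2 kcal/mol, where ωB97M-V/def2-TZVP gives -36.4 kcal/mol, a gap of 0.2 kcal/mol, inside the margin.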